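`CN(C)C(c1[c:2]c(n(-c2ccccc2)n1)N(C(=O)c1cc(ccc1Cl)-c1ncccc1)C[CH:6]=[CH2:8])=O`

C2 is the radical carbon of the pyrazole ring in the reactant, and its two ring neighbours bear the dimethylamide group and an amide nitrogen. That nitrogen carries an allyl group, with C6 as the internal alkene carbon and C8 as the terminal one, and a chlorinated aroyl group with a pyridine ring on it. A phenyl group stands on the adjacent pyrazole nitrogen. The step as drawn is `CN(C)C(c1[c:2]c(n(-c2ccccc2)n1)N(C(=O)c1cc(ccc1Cl)-c1ncccc1)C[CH:6]=[CH2:8])=O>>C1[C@H:6]([c:2]2c(n(-c3ccccc3)nc2C(=O)N(C)C)N1C(=O)c1c(Cl)ccc(-c2ccccn2)c1)[CH2:8]`.

In kind, the step is an attack of an aryl radical on an allyl group that makes a five-membered ring.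

One bond forms, C6-C2, and C8-C6 becomes a single bond. The product has a new five-membered ring fused to the pyrazole.

The forecaster reasoned that an aryl-type radical would be very reactive and that a strong carbon-carbon single bond replacing an alkene pi bond would release much energy. It argued that the splayed exterior angles of the pyrazole should force the tether to stretch. It also expected a cost for rotating the allyl group toward the radical and for losing some amide-ring conjugation. Both costs should raise the barrier above that of a simple benzene analogue. The forecaster thought the radical somewhat electrophilic and expected mild polar assistance from the adjacent carboxamide group. It expected a transition state a little later than in an unconstrained case but early, with a long forming bond.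

The reactant has C8-C6 at 1.32 Å at the reactant end of the path. The saddle point shows C6-C2 measuring 2.28 Å at the saddle and C8-C6 at 1.35 Å in the transition structure. The forecast of 2.27 Å for C6-C2 lay 0.01 Å too short. The product has a C6-C2 length of 1.52 Å at the path's end and C8-C6 at 1.48 Å at the path's end.

How high is the climb? For this closure, numbers mean gas-phase electronic energy, counted from the path's first minimum. Both energies and geometries were obtained with a neural network potential named OrbMol v2. The calculation gives the closure a barrier of 5.0 kcal/mol. The blind guess of 7.0 kcal/mol for the barrier lay 2.0 kcal/mol too high. For the step as a whole there is a reaction energy that comes to -29.4 kcal/mol between the path's two minima. A single starting conformer underlies the barrier. The potential approximates ωB97M-V/def2-TZVPD.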